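The forecaster could see the drawn structures, the bonds that change, the level and the medium, and it could see no number of the calculation. The step as drawn is `N(C[C@@H]1Cc2ccccc2CC1)c1nc(c(C(N=C(N)N)=O)n[c:3]1[Cl:1])N.c1[c:9](ccc(c1)F)[O-:5]>>c1(n[c:3]([O:5][c:9]2ccc(cc2)F)c(nc1N)NC[C@@H]1Cc2ccccc2CC1)C(N=C(N)N)=O.[Cl-:1]`. What happens here is an attack by an anion at a halogen-bearing aromatic carbon. The substrate has a six-membered ring with two nitrogen atoms. C3 of that ring bears Cl1, and the ring carbon beside it bears a secondary amino group. O5 is the anionic oxygen of the 4-fluorophenoxide. Between the two sides C3-O5 forms and C3-Cl1 breaks.

The forecaster reasoned that the ring nitrogen next to C3 could take up negative charge. It reasoned that the acylguanidine carbonyl group would withdraw some further density. The forecaster argued that the free amino group and the secondary amino group would push density into the ring and weaken its electrophilicity. The forecaster judged the ring to be deactivated. It reasoned that chloride should leave well and that the adduct should be poorly stabilised. The forecaster expected one concerted step with no deep intermediate. At the transition state the oxygen should be substantially bound and the chloride partly departing. The forecaster expected C3-O5 to be well stretched against a finished aryl ether and C3-Cl1 to be moderately longer than its normal length.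

The forecaster reasoned that the phenoxide should bind strongly to the acidic protons of the guanidine and amino groups. It expected part of that binding to be given up in reaching C3. It thought the spread of the oxygen charge into the fluorophenyl ring and the amino groups on the pyrazine would add cost. The forecaster inferred its figure for the barrier from these costs.

The structures and energies were computed with OrbMol v2 (a neural network potential). Values are gas-phase free energy (298 K, 1 atm, low modes treated after Grimme), counted from the complex of the two partners. For this step the calculation shows a barrier that comes to 26.3 kcal/mol. The blind forecast of 23.0 kcal/mol for the barrier turned out 3.3 kcal/mol too low. Between the two sides stands a reaction energy of -20.9 kcal/mol between the path's two minima, where the products lie together as one complex. One conformer and arrangement of the partners was followed, and a lower one may exist.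

Charges and Wiberg bond orders come from GFN2-xTB. Turning to the carbon-oxygen bond, the product has C3-O5 measuring 1.38 Å at the path's product end. The optimised structure at the transition state carries a bond order of 0.57 for C3-O5 at the transition state, with C3-O5 at 1.69 Å at the saddle point. The forecast of 1.85 Å for C3-O5 ended up 0.16 Å too long. The aryl side of the same oxygen shows a bond order of 1.17 for C9-O5. For the carbon-chlorine bond, the reactant has a C3-Cl1 distance of 1.75 Å at the start of the path. Next comes a bond order of 0.70 for C3-Cl1 at the saddle, with C3-Cl1 measuring 1.93 Å at the transition state. The guess of 2.10 Å for C3-Cl1 turned out 0.17 Å too long. The potential approximates ωB97M-V in def2-TZVPD. To match DFT on similar steps, the energy of the saddle point was lowered by three tenths of a kcal/mol.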